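What does the barrier of the step `CS[c:6]1o[cH:2][cH:7][cH:5]1.Fc1cccc([CH:9]=[O:1])c1>>CS[C@@:6]12O[C@@H:2]([CH:7]=[CH:5]1)[C@H:9](c1cccc(F)c1)[O:1]2` come to at each level of theory, on the same set of optimised geometries?

Two bonds have to be made, C2-C9 and C6-O1, and the drawing shows none broken outright. C9-O1 drops to a single bond, C2-C7 and C5-C6 each drop to a single bond, and C7-C5 rises to a double bond. The diene `CS[c:6]1[cH:5][cH:7][cH:2]o1` is a five-membered ring with a methylthio group on C6, and its ring oxygen joins C6 to C2. The heterodienophile `[O:1]=[CH:9]c1cccc(F)c1` brings the carbonyl pair C9 and O1, and C9 carries the fluorophenyl ring. The product `CS[C@:6]12[CH:5]=[CH:7][C@H:2](O1)[C@H:9](c1cccc(F)c1)[O:1]2` keeps the ring oxygen as a bridge between C2 and C6. The step drawn here, read from left to right, is a hetero-Diels-Alder reaction of a diene with a heterodienophile.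

At the saddle point the reacting atoms form a ring of six atoms, and the transition state is exo. This saddle point and the minima on both sides were optimised at B3LYP-D3(BJ)/def2-SVP, and every other level is a single point on those geometries. Two questions are open. What does each single-point level do to the barrier? And what height does each level give? The setting, unless another is named: electronic energy, B3LYP-D3(BJ)/def2-SVP, the gas phase, with a barrier measured from the separated molecules.

Take the shifts in turn, and begin with M06-2X/6-311+G(d,p). With B3LYP-D3(BJ)/def2-SVP as the reference, M06-2X/6-311+G(d,p)//B3LYP-D3(BJ)/def2-SVP moves the barrier, counted from the separated molecules, by no more than 0.5 kcal/mol, in electronic energy in the gas phase: the two values count as about the same. The same method comes next with its other basis set. With B3LYP-D3(BJ)/def2-SVP as the reference, M06-2X/def2-TZVP//B3LYP-D3(BJ)/def2-SVP gives a barrier, counted from the separated molecules, that is 2.9 kcal/mol higher, in electronic energy in the gas phase. What does PBE0-D3(BJ)/def2-TZVP do? With B3LYP-D3(BJ)/def2-SVP as the reference, PBE0-D3(BJ)/def2-TZVP//B3LYP-D3(BJ)/def2-SVP gives a barrier, counted from the separated molecules, that is 1.2 kcal/mol lower, in electronic energy in the gas phase. And ωB97M-V/def2-TZVP? With B3LYP-D3(BJ)/def2-SVP as the reference, ωB97M-V/def2-TZVP//B3LYP-D3(BJ)/def2-SVP moves the barrier, counted from the separated molecules, by no more than 0.6 kcal/mol, in electronic energy in the gas phase: the two values count as about the same.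

Now the barriers themselves, in the same order of levels. The reference is a barrier of 22.0 kcal/mol at B3LYP-D3(BJ)/def2-SVP in the gas phase, in electronic energy, above the separated molecules. The first single point comes out with a barrier of 22.5 kcal/mol at M06-2X/6-311+G(d,p)//B3LYP-D3(BJ)/def2-SVP in the gas phase, in electronic energy, above the separated molecules. Next stands a barrier of 24.9 kcal/mol at M06-2X/def2-TZVP//B3LYP-D3(BJ)/def2-SVP in the gas phase, in electronic energy, above the separated molecules. The calculation then has a barrier of 20.8 kcal/mol at PBE0-D3(BJ)/def2-TZVP//B3LYP-D3(BJ)/def2-SVP in the gas phase, in electronic energy, above the separated molecules. The fourth single point yields a barrier of 22.6 kcal/mol at ωB97M-V/def2-TZVP//B3LYP-D3(BJ)/def2-SVP in the gas phase, in electronic energy, above the separated molecules. One further single point comes to a barrier of 23.0 kcal/mol at ωB97X-D/def2-SVP//B3LYP-D3(BJ)/def2-SVP in the gas phase, in electronic energy, above the separated molecules.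

How far apart do the two sides of the step lie at each level? The reference here is a reaction energy of 7.5 kcal/mol at B3LYP-D3(BJ)/def2-SVP in the gas phase, in electronic energy, between the separate, relaxed molecules of the two sides. The first single point carries a reaction energy of 2.6 kcal/mol at M06-2X/6-311+G(d,p)//B3LYP-D3(BJ)/def2-SVP in the gas phase, in electronic energy, between the separate, relaxed molecules of the two sides. Next stands a reaction energy of 5.2 kcal/mol at M06-2X/def2-TZVP//B3LYP-D3(BJ)/def2-SVP in the gas phase, in electronic energy, between the separate, relaxed molecules of the two sides. Then comes a reaction energy of 3.3 kcal/mol at PBE0-D3(BJ)/def2-TZVP//B3LYP-D3(BJ)/def2-SVP in the gas phase, in electronic energy, between the separate, relaxed molecules of the two sides. The fourth single point yields a reaction energy of 2.1 kcal/mol at ωB97M-V/def2-TZVP//B3LYP-D3(BJ)/def2-SVP in the gas phase, in electronic energy, between the separate, relaxed molecules of the two sides. The further single point comes to a reaction energy of 2.9 kcal/mol at ωB97X-D/def2-SVP//B3LYP-D3(BJ)/def2-SVP in the gas phase, in electronic energy, between the separate, relaxed molecules of the two sides.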